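A: On seeing `O=[S@:1]1[CH2:4][CH:2]=[CH:6][C@@H:7](c2ccc(C(F)(F)F)cc2)[O:3]1>>O=[S:1]=[O:3].FC(F)(F)c1ccc(/[CH:7]=[CH:6]/[CH:2]=[CH2:4])cc1`, the forecaster thought the two breaking bonds very different.

B: What does the drawing itself give us?

A: A six-membered ring of S1, C4, C2, C6, C7 and O3, with a further oxygen on S1 outside the ring. C7 carries the aryl ring with its trifluoromethyl group, and C2-C6 is the one double bond of the ring.

B: And on the right-hand side?

A: Sulfur dioxide and an open diene. C4-S1 and C7-O3 break. C4-C2 rises to a double bond, C6-C7 rises to a double bond, C2-C6 drops to a single bond, and O3-S1 rises to a double bond. The step drawn here, read from left to right, is a retro-hetero-Diels-Alder loss of sulfur dioxide from a sultine to a diene.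

B: Take C4-S1 from the forecaster's side. What length did it reckon with?

A: The forecaster reasoned that this carbon-sulfur bond was long and weak to begin with. It reasoned that the bond would stretch considerably at the transition state.

B: And C7-O3, at the benzylic carbon?

A: The forecaster argued that the aryl ring would conjugate with the growing C6-C7 double bond and with any partial positive character at C7. The trifluoromethyl group should work slightly against that, but the conjugation should outweigh it. So C7-O3 should also be well on its way to breaking. The forecaster expected its length at the transition state to stay below that of C4-S1, because a carbon-oxygen bond should be the shorter one by nature.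

B: What about the height of the barrier?

A: The forecaster reasoned that rings of this kind would give up sulfur dioxide readily under mild heating. It judged the barrier from that and from the conjugation at C7.

B: And the look of the transition state?

A: The forecaster assumed that the step would be roughly thermoneutral in electronic energy. It concluded that the transition state should sit near the middle of the path, with both bonds substantially broken and neither completely gone.

B: Now the calculation. Start with the carbon-sulfur bond.

A: The optimised structures have a C4-S1 distance of 1.85 Å at the reactant end of the path and a C4-S1 distance of 2.20 Å at the transition state. The forecast of 2.45 Å for C4-S1 was 0.25 Å too long.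

B: The carbon-oxygen bond?

A: Here the same structures show a C7-O3 distance of 1.45 Å at the reactant end of the path and a C7-O3 distance of 1.96 Å at the transition state. The forecast of 2.08 Å for C7-O3 was 0.12 Å too long, which counts as a hit.

B: Then the energy. How high is the saddle point?

A: Energies are given in electronic energy at ωB97M-V/def2-TZVP//B3LYP-D3(BJ)/def2-SVP in the gas phase, unless something else is named, and a barrier is counted from the minimum at the reactant end of the path. With the saddle point and the minima on both sides kept as optimised at B3LYP-D3(BJ)/def2-SVP, the barrier in electronic energy above the minimum at the reactant end of the path in the gas phase comes to 16.9 kcal/mol at B3LYP-D3(BJ)/def2-SVP, 15.2 kcal/mol at B3LYP/6-31G(d), 15.2 kcal/mol at B3LYP-D3(BJ)/6-31G(d), 11.6 kcal/mol at B3LYP-D3(BJ)/def2-TZVP and 20.5 kcal/mol at ωB97M-V/def2-TZVP. The blind forecast of 22.0 kcal/mol for the barrier in electronic energy above the minimum at the reactant end of the path at ωB97M-V/def2-TZVP//B3LYP-D3(BJ)/def2-SVP in the gas phase was 1.5 kcal/mol too high, which counts as a hit.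

B: Does a continuum medium shift that barrier?

A: Going from the gas phase to the SMD (solvation model based on density) continuum model of acetonitrile at B3LYP-D3(BJ)/def2-SVP, in electronic energy, moves the barrier, counted from the reactant at its lowest located minimum, by 0.4 kcal/mol, which counts as about the same. Going from the gas phase to the SMD (solvation model based on density) continuum model of toluene at B3LYP-D3(BJ)/def2-SVP, in electronic energy, moves the barrier, counted from the reactant at its lowest located minimum, by 0.2 kcal/mol, which counts as about the same.

B: Turn to the atoms of the breaking bonds. What charges do they carry?

A: The charges are IAO charges and the bond orders are of Wiberg's kind, in the IAO basis, at B3LYP-D3(BJ)/def2-SVP. The ring oxygen holds -0.57 e on O3 at the reactant end of the path and -0.69 e on O3 at the transition state. The sulfur atom beside it holds 1.25 e on S1 at the reactant end of the path and 1.28 e on S1 at the transition state. The methylene end holds -0.40 e on C4 at the reactant end of the path and -0.36 e on C4 at the transition state. The aryl-bearing end holds 0.08 e on C7 at the reactant end of the path and 0.02 e on C7 at the transition state.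

B: And the bonds of the ring that shift their order on the way?

A: The saddle point shows C4-C2 with a bond order of 1.31 and C6-C7 with a bond order of 1.32. It also shows O3-S1 with a bond order of 1.07 and C2-C6 with a bond order of 1.52.

B: How far have the two breaking bonds come?

A: The same structure shows C4-S1 with a bond order of 0.47 and C7-O3 with a bond order of 0.41. C4-S1 has made 46% of its change in bond order, and C7-O3 has made 57% of its change in bond order. On average the two breaking bonds stand at 52% of their change in bond order. The step has a synchronicity of 0.90 at the transition state. The path runs in one stage. The blind forecast that the transition state would be central holds: the transition state is central.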